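`C[C:2](C)=[S+:7][O-:3].C[C:5]#[C:1]c1ncco1`

Two methyl groups sit on C2 of the sulfine `C[C:2](C)=[S+:7][O-:3]`. C2 is doubly bonded to the positively charged S7, and S7 carries O3 with its negative charge. The alkyne `C[C:5]#[C:1]c1ncco1` has a methyl group on C5 and an oxazole ring on C1, joined through the ring carbon that lies between nitrogen and oxygen. The reaction as drawn is `C[C:2](C)=[S+:7][O-:3].C[C:5]#[C:1]c1ncco1>>C[C:2]1(C)[S:7][O:3][C:5](C)=[C:1]1c1ncco1`.

As drawn, from left to right, this step is a 1,3-dipolar cycloaddition of a sulfine (a thiocarbonyl oxide) to an alkyne.

Which atoms meet? Two bonds form: C2-C1, from the dimethyl-substituted carbon of the sulfine to the alkyne carbon with the oxazole ring, and O3-C5, from the oxygen to the alkyne carbon with the methyl group.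

What becomes of the multiple bonds? C2-S7 drops to a single bond. C1-C5, a triple bond in the alkyne, stands as a double bond in the product.

What is new in the product? It has a new five-membered ring in which S7 and O3 are bonded to each other. In that ring C2 is a saturated carbon with both methyl groups, C5 bears O3 and its methyl group, and C1 bears the oxazole ring.

On geometries from B3LYP-D3(BJ)/def2-SVP throughout: electronic energies in the gas phase, with barriers from the complex of the two partners. -4.0 kcal/mol: by so much this step's barrier moves from B3LYP/def2-SVP, 26.1 kcal/mol, to B3LYP-D3(BJ)/def2-SVP, 22.1 kcal/mol. For that change the class's median is -2.9 kcal/mol over 50 steps computed alike; eight of ten lie between -4.0 kcal/mol and -1.4 kcal/mol; this step lies at the lower edge of that span. What to allow for on a next step of this class computed alike: 1.5 kcal/mol around the barrier at B3LYP/def2-SVP with the class's median added, as in eight of ten or more of these steps. Taken as it is, this step's barrier at B3LYP/def2-SVP misses the one at B3LYP-D3(BJ)/def2-SVP by 4.0 kcal/mol; the sum with the median, 23.2 kcal/mol, is 1.1 kcal/mol off, within the allowance. This step is itself among the 50 steps counted.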